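The forecaster could see the structures of the two molecules, the bonds that change, the level and the medium, and it could see no number of the calculation: no energy, no length, no bond order. The step as drawn is `COC(=O)[N-:9]/[N+:2](C)=[N:5]/C.CO[CH:6]=[CH2:4]>>COC(=O)[N:9]1[N:2](C)[N:5](C)[C@@H:6](OC)[CH2:4]1`. The step drawn here, read from left to right, is a 1,3-dipolar cycloaddition of an azimine to an alkene. Partner A is `C/[N:5]=[N+:2](\C)[N-:9]C(=O)OC`, which bears N2, N5 and N9, and partner B is `[CH2:4]=[CH:6]OC`, which bears C4 and C6.

What do the drawn structures settle? Partner A is a chain of three nitrogens. N2 stands in the middle with a methyl group and a positive formal charge, N5 has a methyl group and a double bond to N2, and N9 has the negative formal charge and the ester group. Partner B has a methoxy group on C6, and C4 is its methylene end. N5-C6 forms and N9-C4 forms. N5-N2 drops to a single bond, and so does C6-C4. The product is a five-membered ring of three nitrogens and two carbons. The transition state in question is the endo one, with methoxy as the reference group.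

How unequal should the two forming bonds be? The forecaster reasoned that the oxygen on C6 would push electron density onto C4. It reasoned that C4 would be the nucleophilic end of partner B, and that C6 could carry positive charge comfortably. It thought that the ester group would delocalize the negative charge on N9, but that N9 would still act as the terminus facing that nucleophilic carbon. The forecaster expected an uneven transition state, with N9-C4 shorter than N5-C6. It argued that N5-C6 would not need to form early, since the oxygen would look after the cation character at C6.

How high should the climb be, and where should the transition state stand? The forecaster reasoned that an azimine would be a reactive dipole and that partner B would be a good match for it. It argued that the positive central nitrogen and the ester group would lower the acceptor orbital of the dipole. It thought that the lost delocalization of the dipole would add to the cost. The forecaster pictured a central transition state, with both forming bonds partly made.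

What are the lengths at the saddle point? The optimised structure has N5-C6 at 2.14 Å at the transition state. The forecast of 2.45 Å for N5-C6 turned out 0.31 Å too long. The other forming bond comes to N9-C4 at 2.01 Å. The forecast of 2.15 Å for N9-C4 turned out 0.14 Å too long, which counts as a hit. The closed ring holds N5-C6 at 1.43 Å at the product end of the path and N9-C4 at 1.47 Å.

What, then, is the look of the transition state? Bond orders are Wiberg bond orders in the IAO basis and charges are IAO charges, at B3LYP-D3(BJ)/def2-SVP. The saddle point carries an N5-C6 bond order of 0.39 at the transition state and an N9-C4 bond order of 0.43. The same structure also shows an N5-N2 bond order of 1.29 and a C6-C4 bond order of 1.40. N5-C6 has covered 37% of the way to its product bond order, and N9-C4 has covered 44% of the way to its product bond order. The two forming bonds have made 41% of their change in bond order on average. Along the path the bonds change in one stage. The blind forecast that the transition state would be central holds: the transition state is central.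

What does the step release, and how high is the climb on the way? Energies are given in electronic energy at ωB97M-V/def2-TZVP//B3LYP-D3(BJ)/def2-SVP in the gas phase and a barrier is counted from the separated molecules, unless something else is named. Between the two sides lies a reaction energy of -49.5 kcal/mol at ωB97M-V/def2-TZVP//B3LYP-D3(BJ)/def2-SVP in the gas phase, in electronic energy, between the separate, relaxed molecules of the two sides. Broken into its parts, the 11.5 kcal/mol of electronic energy to distort partner A, the 10.8 kcal/mol of electronic energy to distort partner B and the electronic interaction energy of -13.1 kcal/mol between them add up to the barrier of 9.2 kcal/mol in electronic energy above the separated molecules at B3LYP-D3(BJ)/def2-SVP in the gas phase. On the geometries optimised at B3LYP-D3(BJ)/def2-SVP, the saddle point's and those of the minima on both sides, the barrier in electronic energy above the separated molecules in the gas phase comes to 9.2 kcal/mol at B3LYP-D3(BJ)/def2-SVP, 11.7 kcal/mol at M06-2X/6-31G(d), 17.7 kcal/mol at M06-2X/def2-TZVP, 8.1 kcal/mol at PBE0-D3(BJ)/def2-SVP and 17.2 kcal/mol at ωB97M-V/def2-TZVP. The blind forecast of 14.0 kcal/mol for the barrier in electronic energy above the separated molecules at ωB97M-V/def2-TZVP//B3LYP-D3(BJ)/def2-SVP in the gas phase turned out 3.2 kcal/mol too low.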